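`[CH:4]#[N+:7][O-:2].O=C(Oc1ccccc1)[CH:5]=[CH2:9]`

Two bonds have to be made: C4-C5 forms and O2-C9 forms. No bond of the drawn structures is broken outright. The triple bond C4-N7 drops to a double bond, and the double bond C5-C9 drops to a single bond.

Which molecules bring these atoms? The three-atom partner is `[CH:4]#[N+:7][O-:2]`, a chain of carbon, nitrogen and oxygen with a formal positive charge on N7 and a formal negative charge on O2. The other is `O=C(Oc1ccccc1)[CH:5]=[CH2:9]`, a terminal alkene whose inner carbon C5 carries the phenyl ester group, while C9 is the methylene end. The carbon end of the chain meets the substituted carbon, and the oxygen end meets the methylene carbon.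

What comes out? The product is `O=C(Oc1ccccc1)[C@@H:5]1[CH:4]=[N:7][O:2][CH2:9]1`, in which C5, C4, N7, O2 and C9 close a five-membered ring, with the ester group on C5, now a stereocentre.

What does the saddle point look like? In the optimised structure the reacting atoms form a ring of five atoms, and the ester carbonyl group is s-trans to the reacting C5-C9 double bond. All geometries stem from B3LYP-D3(BJ)/def2-SVP in the gas phase; every other level is a single point on those structures.

How high is the barrier, and from where is it counted? As a convention, barriers are counted from the separated molecules; unless something else is named they are given in electronic energy, in the gas phase, at B3LYP-D3(BJ)/def2-SVP. At the geometry's own level the calculation finds an 8.6 kcal/mol barrier in electronic energy above the separated molecules at B3LYP-D3(BJ)/def2-SVP in the gas phase. On the product side stands a reaction energy in electronic energy between the separate, relaxed molecules of the two sides at B3LYP-D3(BJ)/def2-SVP in the gas phase that comes to -39.9 kcal/mol.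

What does the same name give with another basis set and no dispersion term? The single points yield a 12.4 kcal/mol barrier in electronic energy above the separated molecules at B3LYP/6-31G(d)//B3LYP-D3(BJ)/def2-SVP in the gas phase. As for the shift, set against B3LYP-D3(BJ)/def2-SVP, B3LYP/6-31G(d)//B3LYP-D3(BJ)/def2-SVP raises the barrier, counted from the separated molecules, by 3.7 kcal/mol, both in electronic energy in the gas phase. The accompanying value is a reaction energy in electronic energy between the separate, relaxed molecules of the two sides at B3LYP/6-31G(d)//B3LYP-D3(BJ)/def2-SVP in the gas phase that comes to -40.1 kcal/mol.

What does the next functional give in the original basis set? Here the result is an 8.3 kcal/mol barrier in electronic energy above the separated molecules at PBE0-D3(BJ)/def2-SVP//B3LYP-D3(BJ)/def2-SVP in the gas phase. Set against B3LYP-D3(BJ)/def2-SVP, PBE0-D3(BJ)/def2-SVP//B3LYP-D3(BJ)/def2-SVP moves the barrier, counted from the separated molecules, by 0.3 kcal/mol, which counts as about the same, both in electronic energy in the gas phase. With it comes a reaction energy in electronic energy between the separate, relaxed molecules of the two sides at PBE0-D3(BJ)/def2-SVP//B3LYP-D3(BJ)/def2-SVP in the gas phase that comes to -47.0 kcal/mol.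

And with the triple-zeta basis set? The computed figure is a 9.6 kcal/mol barrier in electronic energy above the separated molecules at PBE0-D3(BJ)/def2-TZVP//B3LYP-D3(BJ)/def2-SVP in the gas phase. Set against B3LYP-D3(BJ)/def2-SVP, PBE0-D3(BJ)/def2-TZVP//B3LYP-D3(BJ)/def2-SVP moves the barrier, counted from the separated molecules, by 1.0 kcal/mol, which counts as about the same, both in electronic energy in the gas phase.

What of the range-separated level? It returns a 12.2 kcal/mol barrier in electronic energy above the separated molecules at ωB97X-D/def2-SVP//B3LYP-D3(BJ)/def2-SVP in the gas phase. Set against B3LYP-D3(BJ)/def2-SVP, ωB97X-D/def2-SVP//B3LYP-D3(BJ)/def2-SVP raises the barrier, counted from the separated molecules, by 3.5 kcal/mol, both in electronic energy in the gas phase.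

One level remains. It has a 12.9 kcal/mol barrier in electronic energy above the separated molecules at M06-2X/6-311+G(d,p)//B3LYP-D3(BJ)/def2-SVP in the gas phase. Its product side shows a reaction energy in electronic energy between the separate, relaxed molecules of the two sides at M06-2X/6-311+G(d,p)//B3LYP-D3(BJ)/def2-SVP in the gas phase that comes to -45.5 kcal/mol. For the shift, set against B3LYP-D3(BJ)/def2-SVP, M06-2X/6-311+G(d,p)//B3LYP-D3(BJ)/def2-SVP raises the barrier, counted from the separated molecules, by 4.3 kcal/mol, both in electronic energy in the gas phase.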